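I start with what the forecaster could see. It had the drawn structures, the list of bonds that change, the method and the question. It had no number from the calculation.

The open chain is `[H]/[N:3]=[CH:1]\[C:6](C)=[C:8](O)O`. The ring is `C[C:6]1=[CH:1][NH:3][C:8]1(O)O`. N3 is doubly bonded to C1. C1 is singly bonded to C6, which carries the methyl group. C6 is doubly bonded to C8, which carries two hydroxyl groups. N3 and C8 are the two ends of the chain. C8-N3 forms, and a ring of four atoms closes. C8-C6 drops to a single bond. C6-C1 rises to a double bond. C1-N3 drops to a single bond. No bond breaks.

Now the forecast. The forecaster reasoned that closing such a chain into a four-membered ring should be costly. It reasoned that the conjugation of the chain would be lost and that the two ends would have to twist before they could bond. The forecaster judged that the substituents would not help, since it mistakenly pictured no polar push from one end to the other (in fact the hydroxyl groups on C8 push electron density through the chain toward N3). From this it expected a high barrier. The forecaster thought the ring would lie above the open chain in energy. It therefore expected a transition state that would look like the ring. For the new bond it expected a length beyond a full single bond but shorter than a distant approach.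

I turn to the geometry. The calculation gives C8-N3 measuring 2.18 Å at the transition state. In the ring it gives C8-N3 measuring 1.52 Å at the product end of the path. As for the course of the closure, the path has a single stage.

How far has the bond come at the saddle point? A convention is needed here: charges are IAO charges and bond orders are Wiberg bond orders in the IAO basis, at B3LYP-D3(BJ)/def2-SVP. The calculation gives a C8-N3 bond order of 0.45 at the transition state, and C8-N3 has made 46% of its change in bond order. Around the rest of the ring I find a C8-C6 bond order of 1.09, a C6-C1 bond order of 1.64 and a C1-N3 bond order of 1.26.

Next the charges at the two ends. The open chain has C8 with a charge of 0.42 e at the reactant end of the path and N3 with a charge of -0.46 e. The saddle point has C8 with a charge of 0.46 e at the transition state and N3 with a charge of -0.58 e.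

Now the energies, and again a convention: unless something else is named, an energy here is an electronic energy at ωB97M-V/def2-TZVP on geometries from B3LYP-D3(BJ)/def2-SVP in the gas phase, and a barrier is counted from the minimum at the reactant end of the path. For the closure the calculation gives a 47.9 kcal/mol barrier in electronic energy above the minimum at the reactant end of the path at ωB97M-V/def2-TZVP//B3LYP-D3(BJ)/def2-SVP in the gas phase. For the whole step it gives a reaction energy of 13.8 kcal/mol in electronic energy between the minima at the two ends of the path at ωB97M-V/def2-TZVP//B3LYP-D3(BJ)/def2-SVP in the gas phase.

I go through the verdicts one at a time. On the length of the new bond: the blind forecast of 2.05 Å for C8-N3 at the transition state came out 0.13 Å too short, which counts as a hit. On the place of the saddle point along the path: the blind forecast that the transition state would be late does not hold: the saddle point is central. On the height of the climb: the blind forecast of 38.0 kcal/mol for the barrier in electronic energy above the minimum at the reactant end of the path at ωB97M-V/def2-TZVP//B3LYP-D3(BJ)/def2-SVP in the gas phase came out 9.9 kcal/mol too low.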